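`[Pd+:4](<-[OH:3][B-:1](O)([c:6]1ccc(F)cc1)O)([c:5]1c(N2CC[C@@H](NC(C)=O)C2)c2nc([nH]c2nc1)-c1cn(nc1C)C)<-[P:2](C(C)C)(C(C)C)C(C)C`

The fluorophenyl group is bound through C6 to B1 of the borate, and the heteroaryl group, a fused imidazole and pyridine, is bound through C5 to Pd4, which also holds the borate through its hydroxyl O3: `[Pd+:4](<-[OH:3][B-:1](O)([c:6]1ccc(F)cc1)O)([c:5]1c(N2CC[C@@H](NC(C)=O)C2)c2nc([nH]c2nc1)-c1cn(nc1C)C)<-[P:2](C(C)C)(C(C)C)C(C)C>>[Pd:4]([c:6]1ccc(cc1)F)([c:5]1cnc2[nH]c(-c3c(C)nn(c3)C)nc2c1N1CC[C@@H](NC(C)=O)C1)(<-[P:2](C(C)C)(C(C)C)C(C)C)<-[OH:3][B:1](O)O`. B1 carries two further hydroxyl groups, while the ring atom next to C5 bears a pyrrolidine with an acetylamino group, and the imidazole bears a dimethylpyrazole. The drawing shows a transmetalation from boron to palladium. The bond Pd4-C6 is completed, and C6-B1 is lost. The drawing leaves it out, but C6 bridges B1 and Pd4 from the start. The phosphine is triisopropylphosphine, bound through P2. Both energies and geometries stem from OrbMol v2, which is a neural network potential.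

The forecaster took Pd4 for a cationic, square-planar centre with C5 and P2 cis, the borate held through O3 opposite C5 and C6 leaning onto the metal opposite P2, and judged the ring through Pd4, O3, B1 and C6 preorganised. It reasoned that little reorganisation was needed, as C6 had only to slide from a weak pi-type contact into a true sigma bond while boron flattened towards trigonal geometry. The fluoroaryl group seemed to it only mildly deactivated, the para fluorine's donation partly offsetting its withdrawal, and it judged that an electron-rich borate facing a strongly electrophilic metal pointed to a modest barrier, with ring strain, the lost contact, the crowded phosphine and the ortho amino group as costs still to be paid. It considered the collapse of a charge-separated zwitterion into a neutral diaryl palladium complex and a neutral boric acid strongly favourable in the gas phase, though O3 ending as a weak donor opposite an aryl group took back part of the gain. From so exothermic a step the forecaster inferred a fairly early saddle point, with the palladium to C6 bond already well advanced and the boron to C6 bond only partly stretched.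

Energies are gas-phase electronic energy, counted from the first minimum. The computation shows a saddle point 12.2 kcal/mol above the start. One initial conformer underlies the barrier. The guess of 10.0 kcal/mol for the barrier proved 2.2 kcal/mol too low. The step ends 1.1 kcal/mol above its start, leaving a return barrier of 11.1 kcal/mol. On the end minus the start the forecaster said -18.0 kcal/mol, which is 19.1 kcal/mol too low. The potential was built to copy ωB97M-V in def2-TZVPD.

Around Pd4, C6 faces P2 and O3 faces C5 at the top of the barrier. Pd4-C6 is 2.41 Å in the starting form, 2.18 Å at the top of the barrier and 2.06 Å in the final form. The forecast of 2.18 Å for the forming bond at the transition state met the computed value. In the starting form C6-B1 is 1.66 Å, at the top of the barrier 2.04 Å. The guess for the breaking bond at the transition state, 1.85 Å, turned out 0.19 Å too short. At the top of the barrier B1-O3 reads 1.47 Å; it is 1.55 Å in the starting form and 1.40 Å in the final form. Pd4-O3 is 2.14 Å in the starting form and 2.17 Å at the top of the barrier. In the starting form Pd4-P2 is 2.26 Å, at the top of the barrier 2.31 Å, in the final form 2.39 Å. The angle C5-Pd4-C6 moves from 102° in the starting form to 89° at the top of the barrier and to 87° in the final form. Pd4-C5 keeps the value 2.00 Å from start to end. No further arrangement of the groups round palladium was computed.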